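What does this boron shift change, atom by atom, and how high is its barrier?

Start from the groups as drawn in `COC[C:8](=[O:1])[CH2:4][B:5](OC)OC>>COC[C:8]([O:1][B:5](OC)OC)=[CH2:4]`. The step drawn here, read from left to right, is a 1,3-shift of boron from carbon to oxygen in an alpha-boryl ketone.

The reactant is a ketone. Its carbonyl carbon C8 carries the double-bonded oxygen O1 and two carbon neighbours: a methoxymethyl group and the methylene carbon C4. C4 bears two hydrogens and the boron atom B5, and B5 carries two methoxy groups besides C4. The reacting atoms form a chain: B5, C4, C8, O1. Now take the bonds along that chain. B5-C4 breaks, and B5-O1 forms, joining the two ends of the chain. C4-C8 rises to a double bond, and C8-O1 drops to a single bond. In the product, boron bears three oxygens, O1 links it to C8, and C4 is a terminal methylene.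

Barriers from the reactant at its lowest located minimum, in electronic energy, in the gas phase, on geometries optimised at B3LYP-D3(BJ)/def2-SVP. Between B3LYP-D3(BJ)/def2-SVP and ωB97M-V/def2-TZVP this step's barrier moves by -3.0 kcal/mol: from 30.4 kcal/mol to 27.4 kcal/mol. That move has a median of -1.8 kcal/mol in its class (65 steps computed alike) and runs from -2.7 kcal/mol to -0.8 kcal/mol in eight of ten: this step lies under the lower end of that span. For a next step of this class computed alike, add the class's median to its barrier at B3LYP-D3(BJ)/def2-SVP and allow 1.0 kcal/mol either way for the barrier at ωB97M-V/def2-TZVP: of the steps counted, eight of ten or more bear that out. Left as it stands, this step's 30.4 kcal/mol at B3LYP-D3(BJ)/def2-SVP lies 3.0 kcal/mol from its barrier at ωB97M-V/def2-TZVP; the sum with the median, 28.6 kcal/mol, is 1.2 kcal/mol off, outside the allowance. This step is itself among the 65 steps counted.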